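In `CC(=O)[N-:6]/[N+:1](C)=[N:3]/C.C[C:8]#[C:2]Br>>CC(=O)[N:6]1[N:1](C)[N:3](C)[C:8](C)=[C:2]1Br` an acetyl group sits on N6 and methyl groups sit on N1 and N3, while on the other partner a methyl group sits on C8 and a bromine atom on C2. The step drawn here, read from left to right, is a 1,3-dipolar cycloaddition of an azimine to an alkyne. The azimine is an open chain of three nitrogen atoms: N6 carries a formal negative charge, N1 in the middle carries a formal positive charge, and N3 is joined to N1 by a double bond. The alkyne is a three-carbon chain ending in bromine, with a triple bond between C8 and C2. The product is a neutral five-membered ring of three nitrogen atoms and two carbon atoms, in the sequence N6, N1, N3, C8, C2. No bond breaks as drawn. Two bonds are new on the product side: N3-C8 joins the two methyl-bearing atoms, and N6-C2 joins the acetyl-bearing nitrogen to the bromine-bearing carbon. N3-N1 drops to a single bond, and C8-C2, a triple bond in the alkyne, is a double bond in the product. Both levels are run on one set of geometries, from B3LYP-D3(BJ)/def2-SVP; by reaction energy is meant the difference between the separate, relaxed molecules of the two sides; the comparison is of electronic energies in the gas phase. From B3LYP/def2-SVP to B3LYP-D3(BJ)/def2-SVP this step's reaction energy goes from -56.9 kcal/mol to -66.9 kcal/mol: a shift of -10.0 kcal/mol. In this class, with 413 steps counted, the shift has a median of -8.1 kcal/mol, eight of ten from -9.8 kcal/mol to -6.8 kcal/mol; this step is among those counted and lies under that span. For a further step in this class, the class's rule gives that step's reaction energy at B3LYP-D3(BJ)/def2-SVP as the one at B3LYP/def2-SVP less 8.1 kcal/mol, usually to within 1.7 kcal/mol, that span's farthest reach from its median; what the margin covers is the shift's spread among the counted steps, not the error of either level. Applied to this step, the rule turns -56.9 kcal/mol into -65.0 kcal/mol (less 8.1 kcal/mol), against -66.9 kcal/mol at B3LYP-D3(BJ)/def2-SVP, 1.9 kcal/mol away, outside the margin.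

How often such an estimate holds was counted on some computed cases of the class; for further cases it may hold less often.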